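A: Here is the molecule: `[CH2:7]1[C@H:5]([CH3:1])[N:2](C(Nc2ccc(C(F)(F)F)cc2)=O)[C@@H:8]([CH3:4])[CH2:3][N:6]1c1ncccc1C(F)(F)F`. Start at the trifluoromethyl group on the benzene ring, opposite the urea nitrogen with its hydrogen. That nitrogen leads to the carbonyl, and the carbonyl carbon bonds to N2. The ring then runs N2-C5-C7-N6-C3-C8 and returns to N2, with methyl C1 on C5 and methyl C4 on C8. N6 carries a pyridine ring, bonded through the carbon beside the pyridine nitrogen, with a trifluoromethyl group on the next carbon.

B: What moves here?

A: The motion is a piperazine ring leaving its chair.

B: Where do the results come from?

A: The source of both energies and geometries is OrbMol v2, which is a neural network potential.

B: How do the methyl groups sit?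

A: C4 on C8 is axial and C1 on C5 is equatorial in the starting chair.

B: The forecaster read the drawing. It judged N2 nearly flat under the urea carbonyl, with an equatorial methyl on a neighbouring ring carbon pressing against that urea plane, while an axial one stayed comfortable. It therefore took C4 as content and C1 as strained, and saw that a chair flip in this trans pair only swapped the roles. It reasoned that twisting the ring carried C1 toward a pseudo-axial position while C4 stayed roughly perpendicular to the urea plane, which won back part of the usual twist-boat penalty. It judged that the softened torsion at N2 made the ring easier to distort than cyclohexane, and it had N6 follow at modest cost by adjusting its pyramidalization and the twist of the pyridine ring. It treated the distant trifluoromethyl groups and the anilide arm as spectators. It therefore forecast an uphill twist-boat, reduced by the strain relief, and a barrier below that of cyclohexane, dominated by eclipsing near C3 and C7.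

A: The two minima are a chair and a twist-boat.

B: What does the ring do along the path?

A: In the chair the total pucker of the ring is 0.57 Å, at the transition state 0.60 Å, in the twist-boat 0.71 Å. The total of the bond angles around N2 moves from about 350° through 344° at the saddle point to about 360°. At the transition state the sum of the three bond angles at N6 comes to 358°; it is about 350° in the chair and about 355° in the twist-boat.

B: And the energies?

A: Numbers mean gas-phase electronic energy, counted from the starting minimum. The path crosses a saddle point 9.8 kcal/mol above the start. The path began from a single initial conformer.

B: How did the forecast barrier do?

A: For the barrier the forecast stood at 9.0 kcal/mol, 0.8 kcal/mol too low.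

B: And the end point?

A: Counted from the start, the final form is 3.2 kcal/mol lower. The final form then faces a barrier of 13.0 kcal/mol for the way back. On end minus start the forecaster offered 3.0 kcal/mol, which is 6.2 kcal/mol too high.

B: What did the model learn from?

A: The potential aims to copy ωB97M-V in def2-TZVPD.

B: What remains open?

A: Whether this chair is the lower of the two was not computed. Other ways out of this chair, and the other chair, were not computed.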